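`C/[N:8]=[N+:6](\C)[N-:3]c1ccccc1.Cl[C:5]#[CH:4]>>C[N:8]1[N:6](C)[N:3](c2ccccc2)[CH:4]=[C:5]1Cl`

`C/[N:8]=[N+:6](\C)[N-:3]c1ccccc1Cl.Cl[C:5]#[CH:4]>>C[N:8]1[N:6](C)[N:3](c2ccccc2Cl)[CH:4]=[C:5]1Cl`

The pair shown is made of two reactions of a single class: each time, from left to right as drawn, a 1,3-dipolar cycloaddition of an azimine to an alkyne.

One change between the two: the 2-chlorophenyl member has a chlorine on a ring carbon of the aryl group where the phenyl member has a hydrogen. The bond changes are the same in both. Left-hand side, two molecules: the azimine, an open chain N8-N6-N3 with a methyl on N8, a methyl on N6 and the aryl group on N3, and the alkyne, with chlorine on C5 and hydrogen on C4. N8 and N6 share a double bond, N6 carries the formal plus charge, N3 the formal minus. Right-hand side, one neutral molecule: a five-membered ring of N8, N6, N3, C4 and C5. New in it are two bonds, N8-C5 and N3-C4, and these close the ring. Nothing is cut as drawn: N8-N6 drops to a single bond, C5-C4 is triple on the left and double on the right, and both formal charges are gone. Now the group's place. The aryl ring hangs on N3 on both sides, and N3 is an atom that takes a new bond. The ring carbon bonded to N3 is next to that atom. The chlorine of the 2-chlorophenyl member stands on the neighbouring ring carbon, so it is further off: on no atom whose bonds change and next to none, on the left and on the right alike.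

Two reaction energies within 1.0 kcal/mol of each other are too close to call; otherwise the more negative one is named as the lower; in the solvent model no structure is relaxed again: reactants and products stand as optimised in the gas phase; both reaction energies are defined alike: the difference between the separate, relaxed molecules of the two sides, with the left-hand side subtracted; neither the kind of energy nor the level changes: each number is an electronic reaction energy at B3LYP-D3(BJ)/def2-SVP.

The phenyl member's reaction energy in the gas phase amounts to -61.5 kcal/mol, the 2-chlorophenyl member's to -61.5 kcal/mol, one and the same value to the tenth: no lower member is named.

Taken in a conductor-like polarizable continuum model of acetonitrile, the reaction energy is -57.2 kcal/mol in the phenyl member's case and -55.9 kcal/mol in the 2-chlorophenyl member's: the phenyl member is lower in reaction energy by 1.3 kcal/mol.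

Run the 2-chlorophenyl member's reaction forwards and the phenyl member's backwards, on paper: the energy of that exchange is the 2-chlorophenyl member's reaction energy less the phenyl member's.

The shifts from the gas phase to the conductor-like model of acetonitrile are +4.3 kcal/mol (the phenyl member) and +5.6 kcal/mol (the 2-chlorophenyl member); the difference was 0.0 kcal/mol and becomes +1.3 kcal/mol: a change of 1.3 kcal/mol.

For this class the count runs over 570 pairs, which draw on 377 reactions: a pair's difference changes by a median of 1.4 kcal/mol, against 6.7 kcal/mol for a reaction energy alone, both as sizes; in eight pairs out of ten the change is 3.1 kcal/mol or less; of 447 pairs with a lower member in the gas phase, that member is still the lower in the conductor-like model of acetonitrile in 399, the other one in 4, and the call is too close in 44; this pair is one of the pairs counted for the class.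

If a pair is a new one of this class, carry the difference in the gas phase over unchanged; eight times out of ten the difference in the conductor-like model of acetonitrile lies within 3.1 kcal/mol of that; of the 447 ranked pairs the ranking survives in 399; one reaction energy alone shifts by 6.7 kcal/mol in the median, at least double the 1.4 kcal/mol of a difference; agreement between the two settings is counted; the accuracy of the continuum model is a separate matter.

This pair's own difference changes by 1.3 kcal/mol between the two settings, within the rule's 3.1 kcal/mol; in the gas phase no lower member can be named, while in the conductor-like model of acetonitrile the phenyl member lies lower.

How often such an estimate holds was counted on some computed cases of the class; for further cases it may hold less often.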